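Let us put the step on the board and read the drawing before anything else. The reactant `Clc1ccc(/[CH:7]=[CH:9]/[CH:5]=[CH:1]\[CH:8]=[CH2:3])cc1` is an open chain of six carbon atoms with three double bonds. At one end, C7 bears the chlorophenyl ring. At the other end, C3 is a plain methylene end with nothing but hydrogen on it. The inner atoms C9, C5, C1 and C8 carry one hydrogen each.

The product `Clc1ccc([C@@H:7]2[CH2:3][CH:8]=[CH:1][CH:5]=[CH:9]2)cc1` has a six-membered ring as drawn, so the two chain ends must be joined. C3-C7 forms. C3-C8, C1-C5 and C9-C7 each drop to a single bond. C8-C1 and C5-C9 each rise to a double bond. One new bond, and every other bond of the chain changes its order in the same step. C7 ends up with four different neighbours, still holding the aryl group.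

We now need a scale for the energies, and here energies are given in electronic energy at B3LYP-D3(BJ)/def2-SVP in the gas phase, unless something else is named, and a barrier is counted from the reactant at its lowest located minimum. The saddle point and the minima on both sides were optimised at that level, and every other level is a single point on those structures.

What do we want to know? How high is the barrier of this ring closure? How far does the number depend on the level that is named with it? What does the dispersion term do?

We start with the dispersion term: at B3LYP-D3(BJ)/def2-SVP, in electronic energy, the D3(BJ) dispersion term lowers the barrier, counted from the reactant at its lowest located minimum, by 3.2 kcal/mol.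

Then we go through the triple-zeta levels by name. For the next one, in electronic energy in the gas phase, the change from B3LYP-D3(BJ)/def2-SVP to M06-2X/def2-TZVP//B3LYP-D3(BJ)/def2-SVP raises the barrier, counted from the reactant at its lowest located minimum, by 1.9 kcal/mol. Going on, in electronic energy in the gas phase, the change from B3LYP-D3(BJ)/def2-SVP to PBE0-D3(BJ)/def2-TZVP//B3LYP-D3(BJ)/def2-SVP moves the barrier, counted from the reactant at its lowest located minimum, by 1.0 kcal/mol, which counts as about the same. And for the remaining one, in electronic energy in the gas phase, the change from B3LYP-D3(BJ)/def2-SVP to ωB97M-V/def2-TZVP//B3LYP-D3(BJ)/def2-SVP raises the barrier, counted from the reactant at its lowest located minimum, by 1.2 kcal/mol.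

With the shifts on the board we write the barriers beside them, in that order of levels: the barrier in electronic energy above the reactant at its lowest located minimum in the gas phase, always with the saddle point and the minima on both sides as optimised at B3LYP-D3(BJ)/def2-SVP, comes to 28.1 kcal/mol at B3LYP-D3(BJ)/def2-SVP, 31.3 kcal/mol at B3LYP/def2-SVP, 30.0 kcal/mol at M06-2X/def2-TZVP, 27.1 kcal/mol at PBE0-D3(BJ)/def2-TZVP and 29.3 kcal/mol at ωB97M-V/def2-TZVP.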